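The 4-methoxyphenyl member: `COc1ccc([N+:1]([BH3-:9])=[C:4](C)C)cc1>>COc1ccc([N:1]([BH2:9])[CH:4](C)C)cc1`

The tert-butyl member: `CC(C)(C)[N+:1]([BH3-:9])=[C:4](C)C>>CC(C)(C)[N:1]([BH2:9])[CH:4](C)C`

As drawn, from left to right, either reaction is a hydride shift from boron to carbon in the Lewis adduct of a borane and an imine.

In both reactions the reacting core is the same: N1 carries a boron atom, B9, with three hydrogens, one of them H9, and stands double-bonded to C4, which bears two methyl groups. As drawn, N1 has a formal positive charge and B9 a formal negative charge. In each member the H9-C4 bond forms and the B9-H9 bond breaks, so H9 passes from boron to carbon within one molecule, across the chain of B9, N1 and C4. In the same step C4-N1 drops to a single bond. The products carry no formal charges: B9 has two hydrogens and is bonded to N1, and C4 has the former H9 and its two methyl groups, as the central carbon of an isopropyl group on N1. Each product is an aminoborane. The one group that differs is the third substituent on N1. The 4-methoxyphenyl member has a benzene ring bound to N1 through one ring carbon, with a methoxy group on the ring carbon opposite. The tert-butyl member has, in that place, a carbon bearing three methyl groups. Either group sits directly on N1, an end of C4-N1 and the atom between B9 and C4.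

Each structure is the one optimised at B3LYP-D3(BJ)/def2-SVP, whatever the level of its energy; for either member a barrier is the height above the reactant at its lowest located minimum; two barriers that lie 1.0 kcal/mol or less apart count as too close to call; all barriers here are electronic energies in the gas phase. At B3LYP-D3(BJ)/def2-SVP one finds a barrier of 26.4 kcal/mol for the 4-methoxyphenyl member and of 21.2 kcal/mol for the tert-butyl member, a gap of 5.2 kcal/mol with the tert-butyl member as the lower. The 4-methoxyphenyl member's barrier stands at 26.1 kcal/mol and the tert-butyl member's at 20.3 kcal/mol at ωB97M-V/def2-TZVP: the tert-butyl member has the lower barrier, by 5.8 kcal/mol. The barriers move by -0.3 kcal/mol for the 4-methoxyphenyl member and by -0.9 kcal/mol for the tert-butyl member between B3LYP-D3(BJ)/def2-SVP and ωB97M-V/def2-TZVP; the gap between the two, counted as the tert-butyl member's barrier less the 4-methoxyphenyl member's, changes from -5.2 kcal/mol to -5.8 kcal/mol, by 0.6 kcal/mol. Over 115 counted pairs, made of 80 reactions of this class, a barrier's move has a median size of 0.7 kcal/mol, a gap's move one of 0.8 kcal/mol, and eight of ten gaps move by no more than 1.5 kcal/mol; of the 75 pairs whose gap is called at B3LYP-D3(BJ)/def2-SVP, the order at ωB97M-V/def2-TZVP is the same in 65, the reverse in none and too close to call in 10; this pair is one of those counted. With a further pair of the class in view, the gap at B3LYP-D3(BJ)/def2-SVP stands for the gap at ωB97M-V/def2-TZVP, give or take 1.5 kcal/mol in eight cases of ten; a barrier's own median move, 0.7 kcal/mol, does not exceed a gap's 0.8 kcal/mol; the 1.5 kcal/mol comes from the spread of the gaps' moves and says nothing of the error of either level. Worked on this pair: a move of 0.6 kcal/mol, within the allowance of 1.5 kcal/mol; the tert-butyl member has the lower barrier at B3LYP-D3(BJ)/def2-SVP and at ωB97M-V/def2-TZVP alike: the order holds.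

How often such an estimate holds was counted on some computed cases of the class; for further cases it may hold less often.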